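In `C=CC[N+:8](=[CH2:5])[O-:3].C[Si](C)(C)[C:7]#[CH:6]>>C=CC[N:8]1[CH2:5][CH:6]=[C:7]([Si](C)(C)C)[O:3]1`, the bonds to be made are C5-C6 and O3-C7. As drawn, C5-N8 drops to a single bond and C6-C7 drops to a double bond. The ring of the product holds five atoms, N8, C5, C6, C7 and O3. The trimethylsilyl group stands on C7 and the allyl group stays on N8. C7 is the carbon that carries silicon, and it is the one bonded to O3 in the product; C6 carries hydrogen and is bonded to C5.

The step drawn here, read from left to right, is a 1,3-dipolar cycloaddition of a nitrone to an alkyne.

Which structures does the path run through? The saddle point and the minima on both sides were optimised at B3LYP-D3(BJ)/def2-SVP, and at the saddle point the reacting atoms form a ring of five atoms. Each further level below is a single-point energy on those optimised structures.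

How high is the saddle point at the level of its own optimisation? Here the level is B3LYP-D3(BJ)/def2-SVP in the gas phase, energies are told in electronic energy and a barrier is measured from the separated molecules, save where something else is named. The calculation assigns the step a barrier of 4.2 kcal/mol above the separated molecules, in electronic energy at B3LYP-D3(BJ)/def2-SVP in the gas phase.

And how far apart do the two ends of the step lie? The two sides are separated by a reaction energy of -46.0 kcal/mol between the separate, relaxed molecules of the two sides, in electronic energy at B3LYP-D3(BJ)/def2-SVP in the gas phase.

What happens to these numbers on a change of functional alone? The next level keeps the basis set of the optimisation. On those structures, the step has a barrier of 2.9 kcal/mol above the separated molecules, in electronic energy at PBE0-D3(BJ)/def2-SVP//B3LYP-D3(BJ)/def2-SVP in the gas phase. The two ends now stand at a reaction energy of -53.5 kcal/mol between the separate, relaxed molecules of the two sides, in electronic energy at PBE0-D3(BJ)/def2-SVP//B3LYP-D3(BJ)/def2-SVP in the gas phase. Set against the starting level, going from B3LYP-D3(BJ)/def2-SVP to PBE0-D3(BJ)/def2-SVP//B3LYP-D3(BJ)/def2-SVP, in electronic energy in the gas phase, lowers the barrier, counted from the separated molecules, by 1.3 kcal/mol.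

What do the structures give when functional and basis set both change? Take ωB97M-V/def2-TZVP to begin with. The saddle point comes out with a barrier of 11.0 kcal/mol above the separated molecules, in electronic energy at ωB97M-V/def2-TZVP//B3LYP-D3(BJ)/def2-SVP in the gas phase. For the two ends, the figure is a reaction energy of -44.9 kcal/mol between the separate, relaxed molecules of the two sides, in electronic energy at ωB97M-V/def2-TZVP//B3LYP-D3(BJ)/def2-SVP in the gas phase. Going from B3LYP-D3(BJ)/def2-SVP to ωB97M-V/def2-TZVP//B3LYP-D3(BJ)/def2-SVP, in electronic energy in the gas phase, raises the barrier, counted from the separated molecules, by 6.8 kcal/mol.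

One level remains, with a functional and a basis set of its own. Here the step has a barrier of 10.9 kcal/mol above the separated molecules, in electronic energy at ωB97X-D/6-311+G(d,p)//B3LYP-D3(BJ)/def2-SVP in the gas phase. Its two ends stand at a reaction energy of -44.2 kcal/mol between the separate, relaxed molecules of the two sides, in electronic energy at ωB97X-D/6-311+G(d,p)//B3LYP-D3(BJ)/def2-SVP in the gas phase. Measured against the starting level once more, going from B3LYP-D3(BJ)/def2-SVP to ωB97X-D/6-311+G(d,p)//B3LYP-D3(BJ)/def2-SVP, in electronic energy in the gas phase, raises the barrier, counted from the separated molecules, by 6.7 kcal/mol.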